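Two molecules stand on the left of `Clc1cccc([N:6]=[N+:5]=[N-:7])c1.c1cc([C:3]#[CH:4])co1>>Clc1cccc(-[n:6]2[n:5][n:7][c:3](-c3ccoc3)[cH:4]2)c1`. One is an azide: N6 is bonded to a benzene ring, N5 stands in the middle of the nitrogen chain with a formal plus charge, and N7 is the terminal atom with a formal minus charge. A chlorine atom sits on the benzene ring, meta to N6, and N7 carries no substituent. The other molecule is a terminal alkyne: C3 carries a furan ring, bonded at a ring carbon beta to the ring oxygen, and C4 bears a hydrogen atom.

Reading across the arrow, two bonds form, N6-C4 and N7-C3. N6, with its aryl ring, becomes bonded to the carbon that bears the hydrogen, and N7 to the carbon that bears the furan ring. The new ring on the right of the arrow has five members, three of them nitrogen and two carbon. N5 stays between N6 and N7, and C3 stays bonded to C4. The benzene ring with its chlorine and the furan ring stand as substituents on the new ring. The step drawn here, read from left to right, is a 1,3-dipolar cycloaddition of an azide to an alkyne. The path has a single stage.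

Along the path, by bond order is meant the Wiberg bond order in the IAO basis, by charge the IAO charge. Throughout, unless the sentence names something else, read every energy as electronic energy at B3LYP-D3(BJ)/def2-SVP in the gas phase and every barrier as measured from the complex of the two partners. What separates N6 from C4, and N7 from C3, partway up the climb? At 25% of the stretch of the path in which the bonds change, the electronic energy at B3LYP-D3(BJ)/def2-SVP in the gas phase is 19.4 kcal/mol above the complex of the two partners, with N6-C4 at 2.25 Å (bond order 0.21), N7-C3 at 2.27 Å (0.22).

Where does the transition state lie? The transition state lies at 31% of the stretch of the path in which the bonds change.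

How high does that saddle point stand? The calculation finds a barrier that comes to 19.8 kcal/mol in electronic energy above the complex of the two partners at B3LYP-D3(BJ)/def2-SVP in the gas phase. Beside it stands a barrier that comes to 24.0 kcal/mol in electronic energy above the complex of the two partners at ωB97M-V/def2-TZVP//B3LYP-D3(BJ)/def2-SVP in the gas phase.

How far have the two forming bonds come at that saddle point? The two forming bonds have made 22% of their change in bond order at the transition state, on average: by that measure (under 40% early, over 60% late) it is early; where it lies on the way, in per cent of the stretch, is another measure.

What do N6-C4 and N7-C3 look like on the descent from the saddle point? At 52% of the stretch of the path in which the bonds change, the electronic energy at B3LYP-D3(BJ)/def2-SVP in the gas phase is 13.2 kcal/mol above the complex of the two partners, with N6-C4 at 1.98 Å (bond order 0.55), N7-C3 at 1.93 Å (0.60). The point at 52% of that stretch is not the path's end: its energy stands 78.4 kcal/mol above the minimum at the product end of the path. For the whole step, the calculation arrives at a reaction energy that comes to -65.2 kcal/mol in electronic energy between the minima at the two ends of the path at B3LYP-D3(BJ)/def2-SVP in the gas phase.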